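What has to be made and broken in `O=c1o[cH:9][cH:6][cH:8][cH:3]1.CS[C:7](C)=[CH2:2]>>CS[C@:7]1(C)[C@H:3]2C(=O)O[C@H:9]([CH:6]=[CH:8]2)[CH2:2]1`? Two new bonds form, C3-C7 and C9-C2. C7-C2 drops to a single bond, C3-C8 and C6-C9 drop to single bonds as well, and C8-C6 rises to a double bond. C3 is bonded to the carbonyl carbon of the ring and C9 to the ring oxygen. C7 carries the methyl group and the methylthio group, and C2 is a methylene end. In the product, C3, C8, C6, C9, C2 and C7 make up a six-membered carbon ring, and the carbonyl carbon and the ring oxygen remain as a bridge between C3 and C9.

As drawn, from left to right, this step is a Diels-Alder reaction of a 2-pyrone with an alkene.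

The drawing tells us which atoms change partners and gives no energy at all. So what has to be known, and on what basis? The saddle point and the minima on both sides were optimised at B3LYP-D3(BJ)/def2-SVP in gas phase, and each further level is a single point on those structures. Three questions are open. How high is the barrier at the level of the geometry? What is the reaction energy there? And how far do these numbers differ from level to level on the same structures?

Energies are given in electronic energy at B3LYP-D3(BJ)/def2-SVP in the gas phase, unless something else is named, and a barrier is counted from the separated molecules.

A sceptic takes the barrier first. For the saddle point, the calculation finds a 12.3 kcal/mol barrier at B3LYP-D3(BJ)/def2-SVP in the gas phase, in electronic energy, above the separated molecules. Between the two ends of the step stands a -24.6 kcal/mol reaction energy at B3LYP-D3(BJ)/def2-SVP in the gas phase, in electronic energy, between the separate, relaxed molecules of the two sides.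

On the same geometries, the first single point yields a 15.5 kcal/mol barrier at M06-2X/6-31G(d)//B3LYP-D3(BJ)/def2-SVP in the gas phase, in electronic energy, above the separated molecules. What is the size of that shift? Going from B3LYP-D3(BJ)/def2-SVP to M06-2X/6-31G(d)//B3LYP-D3(BJ)/def2-SVP, in electronic energy in the gas phase, raises the barrier, counted from the separated molecules, by 3.2 kcal/mol. And the two ends of the step? Here they are separated by a -30.9 kcal/mol reaction energy at M06-2X/6-31G(d)//B3LYP-D3(BJ)/def2-SVP in the gas phase, in electronic energy, between the separate, relaxed molecules of the two sides.

What happens when the basis set is changed next? On those geometries, the calculation now brings a 15.7 kcal/mol barrier at M06-2X/6-311+G(d,p)//B3LYP-D3(BJ)/def2-SVP in the gas phase, in electronic energy, above the separated molecules. Going from B3LYP-D3(BJ)/def2-SVP to M06-2X/6-311+G(d,p)//B3LYP-D3(BJ)/def2-SVP, in electronic energy in the gas phase, raises the barrier, counted from the separated molecules, by 3.4 kcal/mol. The two ends stand at a -28.6 kcal/mol reaction energy at M06-2X/6-311+G(d,p)//B3LYP-D3(BJ)/def2-SVP in the gas phase, in electronic energy, between the separate, relaxed molecules of the two sides.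

One basis set remains to be checked. On the same structures, the calculation arrives at a 17.9 kcal/mol barrier at M06-2X/def2-TZVP//B3LYP-D3(BJ)/def2-SVP in the gas phase, in electronic energy, above the separated molecules. For the two ends of the step, it has a -24.9 kcal/mol reaction energy at M06-2X/def2-TZVP//B3LYP-D3(BJ)/def2-SVP in the gas phase, in electronic energy, between the separate, relaxed molecules of the two sides. And the shift against the level of the geometry? Going from B3LYP-D3(BJ)/def2-SVP to M06-2X/def2-TZVP//B3LYP-D3(BJ)/def2-SVP, in electronic energy in the gas phase, raises the barrier, counted from the separated molecules, by 5.6 kcal/mol.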